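`N#Cc1cccc(/[CH:6]=[CH:9]/[O:7][CH2:4][C:5]#[CH:8])c1>>N#Cc1cccc([C@@H:6]([CH:8]=[C:5]=[CH2:4])[CH:9]=[O:7])c1`

`CCOC(=O)/[CH:6]=[CH:9]/[O:7][CH2:4][C:5]#[CH:8]>>CCOC(=O)[C@H:6]([CH:8]=[C:5]=[CH2:4])[CH:9]=[O:7]`

The pair shown is made of two reactions of a single class: from left to right as drawn, a propargyl Claisen-type [3,3]-sigmatropic rearrangement to an allene each time.

One change between the two structures: the group on C6, a 3-cyanophenyl ring in the 3-cyanophenyl member, an ethoxycarbonyl group in the ethoxycarbonyl member. Left-hand side, each member: an open chain, a terminal alkyne whose C5-C8 triple bond ends in C8, then the methylene carbon C4, then the ether oxygen O7, then C9, which is double-bonded to C6. Right-hand side, each member: an aldehyde with C9 and O7 as its carbonyl, and an allene running C8, C5, C4, with C4 as the methylene end. C6 is now a tetrahedral carbon holding one hydrogen, C9, C8 and the varied group. Bond changes, the same for both: C6-C8 is the new bond and O7-C4 breaks. C9-O7 rises to a double bond, C4-C5 rises to a double bond, C6-C9 drops to a single bond, and C5-C8 drops to a double bond. The varied group sits directly on C6 on both sides, on one of the atoms whose bonds change. In the 3-cyanophenyl member a ring carbon is bonded to C6, and the cyano group stands further off, meta to that carbon. In the ethoxycarbonyl member the carbonyl carbon of the ester is bonded to C6, and the ethyl stands further off, on the ester oxygen.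

Structures are not part of the comparison: reactants and products are those of B3LYP-D3(BJ)/def2-SVP, and so are the harmonic frequencies; either member's reaction energy is a difference between the reactant and the product, each at its lowest located minimum: right-hand side less left-hand side; lower means more negative or less positive, and a lower member is named only where the two differ by more than 1.0 kcal/mol; only the kind of energy changes; level and medium stay B3LYP-D3(BJ)/def2-SVP and the gas phase; in the free energies the temperature is 298.15 K and each molecule is an ideal gas at 1 atm.

In electronic energy, -19.5 kcal/mol is computed as the reaction energy of the 3-cyanophenyl member, -15.9 kcal/mol as that of the ethoxycarbonyl member; the difference comes to 3.6 kcal/mol, and the lower value belongs to the 3-cyanophenyl member.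

The 3-cyanophenyl member's reaction energy in free energy amounts to -20.7 kcal/mol, the ethoxycarbonyl member's to -18.2 kcal/mol, so that the 3-cyanophenyl member lies 2.5 kcal/mol lower.

The difference, the ethoxycarbonyl member's reaction energy less the 3-cyanophenyl member's, is what a formal exchange would cost or give: the ethoxycarbonyl member's reaction forwards together with the 3-cyanophenyl member's backwards.

As the kind of energy changes, the 3-cyanophenyl member's reaction energy shifts by -1.2 kcal/mol, the ethoxycarbonyl member's by -2.3 kcal/mol; the difference between the two changes by 1.1 kcal/mol, from +3.6 kcal/mol to +2.5 kcal/mol.

Within the class (79 counted pairs from 54 reactions), the median sizes are 1.2 kcal/mol for the shift of a reaction energy and 0.9 kcal/mol for the change of a difference; in eight pairs out of ten the change stays at 1.5 kcal/mol or less; 69 pairs can be ranked in electronic energy, and in free energy the ranking is unchanged in 67, reversed in none and lost, as too close, in 2; that count includes this pair.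

For one more pair from the class, take the difference in free energy to be its value in electronic energy: within 1.5 kcal/mol of that value eight times out of ten; the ranking is kept in 67 of 69 ranked pairs; for a single reaction energy the median shift is 1.2 kcal/mol, above the difference's 0.9 kcal/mol yet under two times that; agreement between the two settings is counted; the accuracy of the harmonic treatment is a separate matter.

For this pair the rule is off by 1.1 kcal/mol, a miss within the 1.5 kcal/mol that covers eight pairs in ten; in electronic energy as in free energy, the lower reaction energy belongs to the 3-cyanophenyl member.

How often such an estimate holds was counted on some computed cases of the class; for further cases it may hold less often.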